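In `Clc1ccccc1-[c:3]1cc[c:6]([O:10][CH2:5][CH:1]=[CH2:8])[cH:2][cH:4]1>>Clc1ccccc1[C:3]1=[CH:4][C@@H:2]([CH2:8][CH:1]=[CH2:5])[C:6](=[O:10])C=C1` one bond has to be made, C2-C8, and one has to be broken, O10-C5. C2 is a ring carbon next to C6, the ring carbon that bears O10. C8 is the methylene end of the allyl group, and its other end, C5, is attached to O10. Reading the two sides further, C6-O10 rises to a double bond, C5-C1 rises to a double bond and C1-C8 drops to a single bond. In the ring, C2-C6 and C2-C4 drop to single bonds, and C4-C3 rises to a double bond. The chlorine-bearing phenyl group stays on C3. The step drawn here, read from left to right, is a Claisen-type [3,3]-sigmatropic rearrangement of an allyl vinyl or allyl aryl ether, sulfide or amine.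

The saddle point and the minima on both sides were optimised at B3LYP-D3(BJ)/def2-SVP in the gas phase. In that saddle point the six atoms C2, C8, C1, C5, O10 and C6 form a ring with a boat shape, and C3 and C4 lie outside it. How high does this saddle point stand above the reactant, and what number does each level of theory give for it on these structures? Unless something else is named, an energy here is an electronic energy at B3LYP-D3(BJ)/def2-SVP in the gas phase and a barrier is counted from the reactant at its lowest located minimum.

Computed on the optimised structures, the step has a 36.8 kcal/mol barrier in electronic energy above the reactant at its lowest located minimum at B3LYP-D3(BJ)/def2-SVP in the gas phase. A single point on those structures gives a 39.3 kcal/mol barrier in electronic energy above the reactant at its lowest located minimum at B3LYP/6-31G(d)//B3LYP-D3(BJ)/def2-SVP in the gas phase. A further single point gives a 39.4 kcal/mol barrier in electronic energy above the reactant at its lowest located minimum at PBE0-D3(BJ)/def2-TZVP//B3LYP-D3(BJ)/def2-SVP in the gas phase.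

Now the reaction energies, from reactant to product. The calculation arrives at a reaction energy of 10.1 kcal/mol in electronic energy between the reactant and the product, each at its lowest located minimum at B3LYP-D3(BJ)/def2-SVP in the gas phase. The first single point yields a reaction energy of 10.8 kcal/mol in electronic energy between the reactant and the product, each at its lowest located minimum at B3LYP/6-31G(d)//B3LYP-D3(BJ)/def2-SVP in the gas phase. The second yields a reaction energy of 9.5 kcal/mol in electronic energy between the reactant and the product, each at its lowest located minimum at PBE0-D3(BJ)/def2-TZVP//B3LYP-D3(BJ)/def2-SVP in the gas phase.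

How far does each barrier lie from the one at the level of the geometry? With B3LYP-D3(BJ)/def2-SVP as the reference, B3LYP/6-31G(d)//B3LYP-D3(BJ)/def2-SVP gives a barrier, counted from the reactant at its lowest located minimum, that is 2.5 kcal/mol higher, in electronic energy in the gas phase. Next, with B3LYP-D3(BJ)/def2-SVP as the reference, PBE0-D3(BJ)/def2-TZVP//B3LYP-D3(BJ)/def2-SVP gives a barrier, counted from the reactant at its lowest located minimum, that is 2.6 kcal/mol higher, in electronic energy in the gas phase.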